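`Clc1ccccc1[C:5](c1ccccc1Cl)=[O+:9][O-:1].[OH2:8]>>Clc1ccccc1[C:5](c1ccccc1Cl)([O:9][OH:1])[OH:8]`

`N#Cc1ccc([C:5](c2ccc(C#N)cc2)=[O+:9][O-:1])cc1.[OH2:8]>>N#Cc1ccc([C:5](c2ccc(C#N)cc2)([O:9][OH:1])[OH:8])cc1`

The pair shown is made of two reactions of a single class: from left to right as drawn, an addition of the O-H bond of a single water or alcohol molecule across a carbonyl oxide, computed in the gas phase each time.

One thing separates the two drawings: the aryl groups on C5. The 2-chlorophenyl member has two 2-chlorophenyl rings there, each with its chlorine on the ring carbon next to the one bonded to C5. The 4-cyanophenyl member has two 4-cyanophenyl rings there, each with its cyano group on the ring carbon opposite the one bonded to C5.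

Everything else I can tell once for both members. Left-hand side: two separate molecules. One is the carbonyl oxide, with C5 double-bonded to O9, O9 formally positive and O1, bonded to O9, formally negative. The other is a single water molecule, with O8 bonded to H8. Right-hand side: one neutral molecule, with C5 bonded to O8 and O9 by single bonds and the former H8 on O1.

Bond by bond: C5-O8 forms, O1-H8 forms, O8-H8 breaks, and C5-O9 drops to a single bond.

Where the change sits, on both sides of each reaction: the aryl rings are bonded directly to C5, an atom whose bonds change. The chlorine atoms and cyano groups stand further off, out on those rings.

The level B3LYP-D3(BJ)/def2-SVP and electronic energy are common to the four reaction energies; in the solvent model no structure is relaxed again: reactants and products stand as optimised in the gas phase; for both members the reaction energy is taken between the separate, relaxed molecules of the two sides, right-hand side less left-hand side; a difference of 1.0 kcal/mol or less is too close to call; above that, the lower reaction energy is the more negative or less positive one.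

The 2-chlorophenyl member's reaction energy in the gas phase amounts to -41.1 kcal/mol, the 4-cyanophenyl member's to -42.7 kcal/mol; the 4-cyanophenyl member's reaction energy is the lower of the two, by 1.6 kcal/mol.

The reaction energies in a conductor-like polarizable continuum model of acetonitrile are -34.7 kcal/mol (the 2-chlorophenyl member) and -38.0 kcal/mol (the 4-cyanophenyl member); the 4-cyanophenyl member's reaction energy is the lower of the two, by 3.3 kcal/mol.

Run the 4-cyanophenyl member's reaction forwards and the 2-chlorophenyl member's backwards, on paper: the energy of that exchange is the 4-cyanophenyl member's reaction energy less the 2-chlorophenyl member's.

Between the gas phase and the conductor-like model of acetonitrile the shifts in reaction energy are +6.4 kcal/mol for the 2-chlorophenyl member, +4.7 kcal/mol for the 4-cyanophenyl member; the difference was -1.6 kcal/mol and becomes -3.3 kcal/mol: a change of 1.7 kcal/mol.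

From 95 reactions of this class 132 pairs were formed and counted: the median sizes are 6.8 kcal/mol for the shift of a reaction energy and 0.6 kcal/mol for the change of a difference; in eight pairs out of ten the change stays at 1.6 kcal/mol or less; 87 pairs can be ranked in the gas phase, and in the conductor-like model of acetonitrile the ranking is unchanged in 79, reversed in none and lost, as too close, in 8; this pair was itself counted.

If the pair is a new one of this class, the difference in the gas phase is kept as the estimate in the conductor-like model of acetonitrile, with 1.6 kcal/mol either way covering eight cases out of ten; in 79 of the 87 ranked pairs the lower member stays the same; the 0.6 kcal/mol of a difference compares with 6.8 kcal/mol for a reaction energy on its own: at least double; the accuracy of the continuum model is not what these counts test.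

For this pair the rule is off by 1.7 kcal/mol, a miss outside the 1.6 kcal/mol that covers eight pairs in ten; and the 4-cyanophenyl member keeps the lower reaction energy from the gas phase to the conductor-like model of acetonitrile.

How often such an estimate holds was counted on some computed cases of the class; for further cases it may hold less often.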